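Two groups sit on the benzene ring of the reactant in `COC[c:1]1[cH:9]cc[c:11]([O:5][CH2:4][CH:6]=[CH2:8])[cH:10]1>>COC[C:1]1=[CH:9]C=C[C:11](=[O:5])[C@H:10]1[CH2:8][CH:6]=[CH2:4]`: the allyl ether oxygen O5 on C11 and a methoxymethyl group on C1. C10, a ring carbon that bears one hydrogen, lies between these two substituted carbons and is bonded to both. C9, the other ring neighbour of C1, also bears one hydrogen. C11 has a second ring neighbour, which carries no label. O5 is bonded to the methylene carbon C4, C4 is bonded to the alkene carbon C6, and C6 is double-bonded to the terminal methylene carbon C8.

The product side shows what the step does. This is a Claisen rearrangement: C10-C8 forms and O5-C4 breaks in the same step, so the chain leaves the oxygen and arrives on the ring carbon through its other end. C4, bonded to oxygen in the reactant, is the terminal methylene carbon of the allyl group in the product, and C8 is the methylene carbon attached to the ring. Along the chain, C6-C8 drops to a single bond and C4-C6 rises to a double bond. In the ring, C11-O5 rises to a double bond, C10-C11 drops to a single bond, C1-C10 drops to a single bond and C9-C1 rises to a double bond. The product is thus a cyclohexadienone with its ketone at C11, and C10 is a stereocentre that bears the allyl group and its original hydrogen. The methoxymethyl group stays on C1. At the saddle point, C10, C11, O5, C4, C6 and C8 form a ring of six atoms, in the calculation a boat, and C1 and C9 lie outside it.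

No structure was relaxed in a solvent: each number there rests on single points at the gas-phase geometries and is set against the gas phase; energies are electronic, at B3LYP-D3(BJ)/def2-SVP, the barrier counted from the minimum at the reactant end of the path; 0.5 kcal/mol or less counts as about the same. The calculation gives this rearrangement a barrier of 37.0 kcal/mol in the gas phase. C10 is the ring carbon that receives the allyl group. In the conductor-like model acetonitrile lowers the barrier by 2.2 kcal/mol and toluene lowers it by 1.2 kcal/mol. In SMD acetonitrile lowers the barrier by 1.6 kcal/mol and toluene lowers it by 0.7 kcal/mol. O5 stays bonded to C11 on both sides of the reaction. For acetonitrile SMD leaves the barrier 0.6 kcal/mol above the conductor-like model's, the larger of the two gaps between the models. Charges are IAO charges. The labelled atoms are the ring carbons C1, C9, C10 and C11, the oxygen O5 and the allyl carbons C4, C6 and C8; at them C10-C8 forms, O5-C4 breaks, C11-O5, C4-C6 and C9-C1 each rise to a double bond, and C10-C11, C6-C8 and C1-C10 each drop to a single bond. The labelled atoms bear 0.21 e more charge, whatever its sign, at the transition state than at the reactant end of the path. Of every 100 steps computed alike whose labelled atoms bear over 0.10 e more charge, signs aside, at the transition state, acetonitrile in the conductor-like model lowers the barrier in 64, leaves it about the same in 20 and raises it in 16: this step is one of the 64 with the lower barrier; in SMD acetonitrile lowers this step's barrier.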